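Student: how high is the barrier for this fragmentation, and what does each level of theory say about it?

Start from the bonds. In the ether `C[CH2:7][O:4][CH2:8][CH:1]1CC1` three bonds have to go: C7-H7 breaks, C1-H1 breaks, and O4-C8 breaks. One bond is new: H7-H1 forms, and that is the hydrogen molecule `[H][H]`. Now look at what is left on each side. C7 keeps its methyl group and O4, and C7-O4 rises to a double bond, which gives `CC=O`. C8 stays on C1, the ring carbon that carried H1, and C8-C1 rises to a double bond, which gives `C=C1CC1`, a three-membered ring with a methylene end outside it. Written out whole, the step is `C[CH2:7][O:4][CH2:8][CH:1]1CC1>>C[CH:7]=[O:4].C1C[C:1]1=[CH2:8].[H][H]`.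

Follow the reacting atoms round: C7, H7, H1, C1, C8, O4 and back to C7. At the saddle point these form a ring of six atoms. The saddle point and the minima on both sides of it were optimised at B3LYP-D3(BJ)/def2-SVP in the gas phase; every other level you will meet below is a single point on those structures.

That leaves the questions open that you asked. How high is the climb at the level of the geometries? What do the other two levels give for it? And what does the dispersion term do?

A word on conventions comes next: what follows is electronic energy at B3LYP-D3(BJ)/def2-SVP in the gas phase wherever nothing else is named, with each barrier counted from the minimum at the reactant end of the path.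

For the climb itself, with the saddle point and the minima on both sides kept as optimised at B3LYP-D3(BJ)/def2-SVP, the barrier in electronic energy above the minimum at the reactant end of the path in the gas phase comes to 79.7 kcal/mol at B3LYP-D3(BJ)/def2-SVP, 80.6 kcal/mol at B3LYP/def2-SVP and 87.9 kcal/mol at ωB97M-V/def2-TZVP.

The reaction energies deserve a paragraph of their own. The level of the geometries yields a reaction energy of 45.3 kcal/mol in electronic energy between the minima at the two ends of the path at B3LYP-D3(BJ)/def2-SVP in the gas phase. With the dispersion term left out, the calculation finds a reaction energy of 43.5 kcal/mol in electronic energy between the minima at the two ends of the path at B3LYP/def2-SVP//B3LYP-D3(BJ)/def2-SVP in the gas phase. The third level returns a reaction energy of 46.4 kcal/mol in electronic energy between the minima at the two ends of the path at ωB97M-V/def2-TZVP//B3LYP-D3(BJ)/def2-SVP in the gas phase.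

Now the shifts of the barrier, in the same order of levels. As for the dispersion term, at B3LYP-D3(BJ)/def2-SVP, in electronic energy, the D3(BJ) dispersion term moves the barrier, counted from the minimum at the reactant end of the path, by 0.9 kcal/mol, which counts as about the same. And for the third level, set against B3LYP-D3(BJ)/def2-SVP, ωB97M-V/def2-TZVP//B3LYP-D3(BJ)/def2-SVP raises the barrier, counted from the minimum at the reactant end of the path, by 8.2 kcal/mol, both in electronic energy in the gas phase.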